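`[CH2:3]=[CH2:9].O/[N:1]=[N:2]/[NH2:5]`

I start with the ring. At the saddle point the reacting atoms form a ring of five: N2, C9, C3, H5, N5. I trace it once round to be sure. N2 is tied to N5 from the start. N5 carries H5. C3 and C9 are the two ends of the alkene.

The partners are `[CH2:3]=[CH2:9]` and `O/[N:1]=[N:2]/[NH2:5]`. The product is `[H]/[O+]=[N:1]/[N:2]([CH2:9][CH3:3])[NH-:5]`.

Now the bonds. N2-C9 forms. H5-C3 forms. N5-H5 breaks. C9-C3 drops to a single bond. N1-N2 drops to a single bond. The bond between N1 and the oxygen rises to a double bond. Two bonds form, one breaks. That checks against the drawing of the product: an ethyl group on N2, a formal negative charge on N5, a formal positive charge on the oxygen next to N1. Good. I move on.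

The structures were optimised at B3LYP-D3(BJ)/def2-SVP: the saddle point and the minima on both sides of it. The two remaining levels are single points on those geometries.

What do I want to know? How high is the barrier at the geometry's own level? What do the two other levels make of it? How much does the number move at each change of level?

A convention comes before any energy: energies are given in electronic energy at B3LYP-D3(BJ)/def2-SVP in the gas phase, unless something else is named, and a barrier is counted from the separated molecules.

Now the heights. The calculation finds that on the geometries optimised at B3LYP-D3(BJ)/def2-SVP, the saddle point's and those of the minima on both sides, the barrier in electronic energy above the separated molecules in the gas phase comes to 28.4 kcal/mol at B3LYP-D3(BJ)/def2-SVP, 37.5 kcal/mol at M06-2X/def2-TZVP and 38.7 kcal/mol at ωB97M-V/def2-TZVP.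

Then the shifts against the geometry's own level, in the same order of levels. I take the change of level one at a time. For this saddle point, going from B3LYP-D3(BJ)/def2-SVP to M06-2X/def2-TZVP//B3LYP-D3(BJ)/def2-SVP, in electronic energy in the gas phase, raises the barrier, counted from the separated molecules, by 9.2 kcal/mol. For the last level in the row, going from B3LYP-D3(BJ)/def2-SVP to ωB97M-V/def2-TZVP//B3LYP-D3(BJ)/def2-SVP, in electronic energy in the gas phase, raises the barrier, counted from the separated molecules, by 10.4 kcal/mol.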